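`CC[C:6](C)=[N+:1]=[N-:7].C[C:2]#[C:5]Br`

What does exchanging the ethyl group on the diazo carbon C6 for a methoxycarbonyl group do to the barrier and the transition state of this cycloaddition?

As drawn, the diazo compounds `CC[C:6](C)=[N+:1]=[N-:7]` and `COC(=O)[C:6](C)=[N+:1]=[N-:7]` both carry a methyl group on C6; the second group on C6 is ethyl in the one and methoxycarbonyl in the other. Both react with `C[C:2]#[C:5]Br`, whose C2 bears a methyl group and whose C5 bears the bromine. Two bonds form, C6-C2 and N7-C5. The product is a five-membered ring, `CC[C@@:6]1(C)[N:1]=[N:7][C:5](Br)=[C:2]1C` in the ethyl member. The change sits directly on C6, an atom that gains a bond.

From the structures one would expect the diazo carbon to act as the nucleophilic end, feeding electrons from the dipole's occupied orbital into the alkyne's empty one. The forecaster reasoned that the ethyl group would keep C6 nucleophilic. It reasoned that the ester group would stabilise the dipole and make C6 less nucleophilic. The bromoalkyne was thought to be too mild an acceptor to reverse that electron demand, but that reason is mistaken: a stronger acceptor would reinforce the demand, and reversing it would take an electron-rich alkyne. A further cost was expected from lost conjugation between the ester and the diazo unit as C6 pyramidalised. The forecaster concluded that the ethyl member would have the lower barrier, and it guessed a definite size for the gap.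

Unless something else is named, an energy here is an electronic energy at ωB97M-V/def2-TZVP on geometries from B3LYP-D3(BJ)/def2-SVP in the gas phase, and a barrier is counted from the separated molecules. The direction of the effect: the blind forecast that the ethyl member would have the lower barrier holds: the barrier in electronic energy above the separated molecules at ωB97M-V/def2-TZVP//B3LYP-D3(BJ)/def2-SVP in the gas phase for the methoxycarbonyl member, 18.5 kcal/mol, is higher than that for the ethyl member, 13.0 kcal/mol. For the size of the effect, the blind forecast of 4.0 kcal/mol for the gap by which the ethyl member would lie below the other, both barriers taken in electronic energy above the separated molecules at ωB97M-V/def2-TZVP//B3LYP-D3(BJ)/def2-SVP in the gas phase, came out 1.5 kcal/mol too small, which counts as a hit. In the calculation, the barrier in electronic energy above the separated molecules at ωB97M-V/def2-TZVP//B3LYP-D3(BJ)/def2-SVP in the gas phase of the ethyl member lies 5.5 kcal/mol below that of the methoxycarbonyl member.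

Now to the transition states, where the reacting atoms form a ring of five atoms. The bond orders are of Wiberg's kind, in the IAO basis and the charges are IAO charges, at B3LYP-D3(BJ)/def2-SVP. The transition state is early in both members.

Back at C6, the bond to ask about next is C6-C2. In the optimised structures, C6-C2 at the transition state of the ethyl member, 2.39 Å, is longer than that bond at the transition state of the methoxycarbonyl member, 2.34 Å. At C6 itself, the charge on C6 at the transition state of the methoxycarbonyl member, -0.02 e, is more negative than that at the transition state of the ethyl member, 0.02 e. Across the forming bond, at C2, the charge on C2 at the transition state of the methoxycarbonyl member, -0.06 e, is more positive than that at the transition state of the ethyl member, -0.09 e.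

The other new bond joins the end of the diazo unit to the bromine-bearing carbon. Here N7-C5 at the transition state of the methoxycarbonyl member, 2.22 Å, is shorter than that bond at the transition state of the ethyl member, 2.31 Å. At N7, the charge on N7 at the transition state of the methoxycarbonyl member, -0.05 e, is more positive than that at the transition state of the ethyl member, -0.10 e. Its partner C5 carries the bromine, and the charge on C5 at the transition state of the methoxycarbonyl member, -0.22 e, and that at the transition state of the ethyl member, -0.23 e, are about the same.

For the step as a whole, the reaction energy in electronic energy between the separate, relaxed molecules of the two sides at ωB97M-V/def2-TZVP//B3LYP-D3(BJ)/def2-SVP in the gas phase for the methoxycarbonyl member, -53.8 kcal/mol, is higher than that for the ethyl member, -65.5 kcal/mol.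

Which distance at the transition state goes with the lower barrier in this pair?

In this pair the lower barrier in electronic energy above the separated molecules at ωB97M-V/def2-TZVP//B3LYP-D3(BJ)/def2-SVP in the gas phase goes with the longer N7-C5 distance at the transition state.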